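The forecaster could see the drawn structures, the bonds that change, the level, the medium and the question asked. It could see no number from the calculation. I start where it started, with the drawing. I write the step out: `COC(=O)C[N+:1](=[CH2:9])[O-:5].C=CC[CH:2]=[CH2:3]>>C=CC[C@H:2]1[CH2:9][N:1](CC(=O)OC)[O:5][CH2:3]1`.

The step drawn here, read from left to right, is a 1,3-dipolar cycloaddition of a nitrone to an alkene.

Partner A is `[CH2:9]=[N+:1]([O-:5])CC(=O)OC`, which bears N1, O5 and C9, and partner B is `C=CC[CH:2]=[CH2:3]`, which bears C2 and C3.

I read the atoms before anything else. N1 carries a formal positive charge and the side chain with the ester group. O5 carries a formal negative charge. C9 is a methylene end on N1. In partner B, C2 bears the allyl group and C3 is the terminal carbon. Two bonds form, C9-C2 and O5-C3. C9-N1 drops to a single bond. C2-C3 drops to a single bond. The product holds a five-membered ring of C2, C9, N1, O5 and C3. That much is plain from the structures, and I commit to it.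

Now the forecaster's reasoning, and I keep it short. The forecaster reasoned that neither partner had strong activation. It expected only mild help from the ester group on the side chain. The forecaster guessed one figure for the free-energy barrier above the complex. On the geometry, it thought that C9-C2 would be the more advanced bond, forming at a secondary carbon. The forecaster reasoned that the carbon-oxygen bond would lag because that bonding would develop later and the terminal carbon would be less reactive. It expected a separate length for each bond, with O5-C3 the longer. It expected both bonds to be still extended against their final lengths. The forecaster concluded that the transition state would be central.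

Now I open the calculation, one item at a time, and I begin with geometry. The finished ring has C9-C2 at 1.55 Å at the product end of the path. The saddle point has C9-C2 at 2.18 Å at the transition state. The forecast of 2.20 Å for C9-C2 was 0.02 Å too long, which counts as a hit.

The second new bond comes next, by the same method. The finished ring has O5-C3 at 1.43 Å at the product end of the path. The saddle point has O5-C3 at 2.15 Å at the transition state. The forecast of 2.30 Å for O5-C3 was 0.15 Å too long, which counts as a hit.

Lengths alone leave me wanting a measure of bonding. Bond orders are Wiberg bond orders in the IAO basis and charges are IAO charges, at B3LYP-D3(BJ)/def2-SVP. The optimised saddle point has C9-C2 with a bond order of 0.38 at the transition state and O5-C3 with a bond order of 0.34. I look at the old bonds of the two partners as well. There I find C9-N1 with a bond order of 1.36, C2-C3 with a bond order of 1.54 and N1-O5 with a bond order of 1.22.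

How far along is the saddle point, then? C9-C2 has made 39% of its change in bond order, and O5-C3 has made 35% of its change in bond order. On average the two forming bonds stand at 37% of their change in bond order. The blind forecast that the transition state would be central does not hold: the saddle point is early.

I am done with geometry and turn to energy. Here the level is M06-2X/def2-TZVP//B3LYP-D3(BJ)/def2-SVP in the gas phase, energies are told in free energy (low modes after Grimme, 1 M) and a barrier is measured from the complex of the two partners, save where something else is named. I begin with the frontier orbitals of the two partners. Partner A has the HOMO of partner A at -6.3 eV at B3LYP-D3(BJ)/def2-SVP. Its empty partner orbital is the LUMO of partner A at -0.9 eV at B3LYP-D3(BJ)/def2-SVP. Partner B has the HOMO of partner B at -7.1 eV at B3LYP-D3(BJ)/def2-SVP. Its empty partner orbital is the LUMO of partner B at 0.0 eV at B3LYP-D3(BJ)/def2-SVP. The gap from the HOMO of partner A to the LUMO of partner B at B3LYP-D3(BJ)/def2-SVP, 6.3 eV, and the gap from the HOMO of partner B to the LUMO of partner A at B3LYP-D3(BJ)/def2-SVP, 6.2 eV, are about the same.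

Next I ask what it costs to reach the saddle-point shapes. Partner A needs 14.7 kcal/mol of electronic energy to distort partner A into its transition-state shape at B3LYP-D3(BJ)/def2-SVP in the gas phase. Partner B needs 8.2 kcal/mol of electronic energy to distort partner B into its transition-state shape at B3LYP-D3(BJ)/def2-SVP in the gas phase. Against those two costs stands an electronic interaction energy of -15.9 kcal/mol between the two distorted partners at the transition state at B3LYP-D3(BJ)/def2-SVP in the gas phase. The 14.7 kcal/mol of electronic energy to distort partner A, the 8.2 kcal/mol of electronic energy to distort partner B and the electronic interaction energy of -15.9 kcal/mol between them add up to the barrier of 7.0 kcal/mol in electronic energy above the separated molecules at B3LYP-D3(BJ)/def2-SVP in the gas phase.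

What does the route look like from end to end? The path has a single stage. The step closes with a reaction energy that comes to -27.3 kcal/mol in free energy (low modes after Grimme, 1 M) between the minima at the two ends of the path at M06-2X/def2-TZVP//B3LYP-D3(BJ)/def2-SVP in the gas phase.

One item remains, the climb itself. The calculation arrives at a barrier of 18.7 kcal/mol in free energy (low modes after Grimme, 1 M) above the complex of the two partners at M06-2X/def2-TZVP//B3LYP-D3(BJ)/def2-SVP in the gas phase. The blind forecast of 20.5 kcal/mol for the barrier in free energy (low modes after Grimme, 1 M) above the complex of the two partners at M06-2X/def2-TZVP//B3LYP-D3(BJ)/def2-SVP in the gas phase was 1.8 kcal/mol too high, which counts as a hit.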